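The bonds that have to be made and broken are read from the labelled reaction `C/C(c1cccnc1)=[C:8]1/[CH2:5][C:9](=O)[O:4]1>>CC(c1cccnc1)=[C:8]=[CH2:5].O=[C:9]=[O:4]`. The step drawn here, read from left to right, is a loss of carbon dioxide from a 4-alkylidene beta-lactone to an allene. The reactant `C/C(=[C:8]1/[CH2:5][C:9](=O)[O:4]1)c1cccnc1` is a single molecule built on a four-membered lactone ring of three carbons and one oxygen, with a carbon-carbon double bond leading out of the ring. The product side holds two molecules, the allene `[CH2:5]=[C:8]=C(C)c1cccnc1` and carbon dioxide `O=[C:9]=[O:4]`. Two bonds of the ring break: C5-C9, between the methylene carbon and the carbonyl carbon, and O4-C8, between the ring oxygen and the ring carbon that carries the outward double bond. Neither product contains a bond between two atoms that are unbonded in the reactant. The new bonding lies in the two remaining ring bonds: C5-C8 rises to a double bond, and C9-O4 rises to a double bond. C8 becomes the central carbon of the allene, with C5 as its methylene end. C9 becomes the carbon of carbon dioxide, and O4 becomes its second oxygen, beside the oxygen of the former carbonyl group. C5 bears two hydrogens. The substituents stand on the alkene carbon attached to C8: a methyl group and a pyridine ring, joined through the ring carbon meta to the nitrogen. The class is one in which one molecule becomes two; the geometries, the harmonic frequencies and the energies all come from one level, B3LYP-D3(BJ)/def2-SVP in the gas phase; the two reaction energies told here are taken between the separate, relaxed molecules of the two sides, as the product side's energy less the reactant side's; free energies are for ideal gases at 298.15 K, each species at 1 atm. This step's reaction energy is 0.4 kcal/mol in electronic energy and -13.3 kcal/mol in free energy: a correction of -13.7 kcal/mol. By itself the entropy term is -11.6 kcal/mol: each of the two products has translation and rotation of its own, where the one reactant had a single share; the rest of the correction, -2.1 kcal/mol, is zero-point energy and thermal enthalpy. Taking every class together, over 8,144 computed steps in which one molecule becomes two, none larger than 24 non-hydrogen atoms, the corrections centre on a median of -15.1 kcal/mol, with four in five between -17.1 kcal/mol and -13.3 kcal/mol; so a step of no known class is estimated by its electronic reaction energy less 15.1 kcal/mol, with 2.0 kcal/mol as the margin. The margin is too narrow for some kinds of splitting, though, which take off about 18 kcal/mol. For the 60 steps counted in this class alone the correction has a median of -14.1 kcal/mol and spans -14.3 kcal/mol to -13.6 kcal/mol in four cases of five; this step's own correction lies inside that range. The reaction energy in free energy of a further step of this class is estimated by its electronic reaction energy less 14.1 kcal/mol, the margin being 0.5 kcal/mol (how far that range reaches from its median); what the margin covers is the correction's spread, not the error of a reaction energy. On this step, by the count of molecules alone, 0.4 kcal/mol less 15.1 kcal/mol gives -14.7 kcal/mol, 1.4 kcal/mol from the computed -13.3 kcal/mol: inside the count's margin of 2.0 kcal/mol. By the class's rule the estimate is 0.4 kcal/mol less 14.1 kcal/mol, or -13.7 kcal/mol: a gap of 0.4 kcal/mol to the computed -13.3 kcal/mol, inside that rule's margin of 0.5 kcal/mol; here the class's rule comes nearer.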